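`[H]/N=[CH:9]/[C:2](C)(C)C.N[OH:5]`

The imine carbon C9 carries one hydrogen, a doubly bonded nitrogen with its own hydrogen, and a tert-butyl group attached through the quaternary carbon C2, which bears three methyl groups. In hydroxylamine the oxygen O5 carries the hydrogen H5 and an amino group. The step as drawn is `[H]/N=[CH:9]/[C:2](C)(C)C.N[OH:5]>>C[CH:2](C)C.[H]/N=[CH:9]/[O:5]N`. C2-H5 and C9-O5 form, and H5-O5 and C2-C9 break. C9 ends up bearing O5, with the amino group still on O5, and C2 ends up bearing the former H5. The four atoms C2, C9, O5 and H5 make up the ring of the transition state.

From the structures one would expect a costly step: a strong carbon-carbon single bond would have to be cleaved, and the departing tert-butyl group would have to take a hydrogen from oxygen. The forecaster reasoned that this heavy bond reorganization would set the size of the barrier. The forecaster reasoned that the oxygen lone pair of O5 should engage the electrophilic carbon C9 at the outset. It reasoned that the imine nitrogen would absorb the developing negative charge. The forecaster judged that C2 had no low-lying acceptor and that C2-C9 would let go only once C9 had become nearly tetrahedral. The shift of H5 from O5 to C2 was expected to come in that same motion, so C9-O5 should change before H5-O5. The transition state should then sit late, and the path should run in two stages.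

What follows is electronic energy at B3LYP-D3(BJ)/def2-SVP in the gas phase wherever nothing else is named, with each barrier counted from the complex of the two partners. By bond order is meant the Wiberg bond order in the IAO basis. Where does the transition state lie? The transition state lies at 35% of the stretch of the path in which the bonds change. The blind forecast that the transition state would be late does not hold: judged by how far the bond changes have come, the transition state is central. Across the ring of C2, C9, O5 and H5, at 35% of the stretch of the path in which the bonds change the electronic energy at B3LYP-D3(BJ)/def2-SVP in the gas phase is 90.0 kcal/mol above the complex of the two partners, with C2-H5 at 1.39 Å (bond order 0.31), C9-O5 at 2.00 Å (0.29), H5-O5 at 1.44 Å (0.20), C2-C9 at 2.12 Å (0.33).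

How high is the saddle point? The calculation gives a 90.0 kcal/mol barrier in electronic energy above the complex of the two partners at B3LYP-D3(BJ)/def2-SVP in the gas phase. Beside it stands a 94.1 kcal/mol barrier in electronic energy above the complex of the two partners at ωB97M-V/def2-TZVP//B3LYP-D3(BJ)/def2-SVP in the gas phase. The blind forecast of 70.0 kcal/mol for the barrier in electronic energy above the complex of the two partners at B3LYP-D3(BJ)/def2-SVP in the gas phase was 20.0 kcal/mol too low.

How far has each bond moved at this point? On the side of O5, at the transition state, H5-O5 is further along than C9-O5. On the side of C2, at the transition state, C2-C9 is further along than C2-H5.

Do the bonds change together or one after the other? Along the path C2-C9 changes before C9-O5. The blind forecast that C2-C9 would let go only once C9 had become nearly tetrahedral therefore does not hold. At O5, the blind forecast that C9-O5 would change before H5-O5 along the path does not hold: along the path H5-O5 changes before C9-O5. H5-O5 is half changed at 30% of the stretch of the path in which the bonds change. C9-O5 is half changed at 53% of that stretch. For the overall profile, the blind forecast that the path would run in two stages does not hold: the path runs in one stage.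

Turning to C2-H5 and C9-O5, at 97% of the stretch of the path in which the bonds change the electronic energy at B3LYP-D3(BJ)/def2-SVP in the gas phase is 33.4 kcal/mol above the complex of the two partners, with C2-H5 at 1.06 Å (bond order 0.83), C9-O5 at 1.47 Å (0.94), H5-O5 at 1.91 Å (0.01), C2-C9 at 2.61 Å (0.02). The point at 97% of that stretch is not the path's end: its energy stands 29.6 kcal/mol above the minimum at the product end of the path. The calculation puts the whole step at a reaction energy of 3.8 kcal/mol in electronic energy between the minima at the two ends of the path at B3LYP-D3(BJ)/def2-SVP in the gas phase.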